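In the reaction `CC(=O)OC[C@@H]1C(C)(C)[C@@H:6]2[N:4]=[N:8][C@H:9]1[CH:1]=[N:2]2>>CC(=O)OC[C@@H]1C(C)(C)[CH:6]=[N:2][CH:1]=[CH:9]1.[N:8]#[N:4]`, the bridgehead carbons C6 and C9 each bear one hydrogen, the ring carbon next to C6 carries two methyl groups, and the ring carbon next to C9 carries an acetoxymethyl group, an acetate ester joined to the ring through a methylene carbon. The step drawn here, read from left to right, is a retro-Diels-Alder loss of dinitrogen from the bridged adduct of an azine and an alkene or allene. The reactant is a neutral bicyclic molecule in which three bridges of two atoms each span C6 and C9. One bridge is the nitrogen-nitrogen double bond between N4 and N8, a second is the carbon-nitrogen double bond between C1 and N2, and the third consists of the two saturated carbons that bear the substituents. The product side holds two neutral molecules. One is dinitrogen, built from N4 and N8, in which N8-N4 rises to a triple bond. The other is a dihydropyridine, a six-membered ring of N2 and five carbons. The bonds C9-N8 and N4-C6 break, and these two links are gone from the product side. No new pair of atoms is joined: each bond of the products links atoms that are already bonded in the reactant. In the ring, C9-C1 rises to a double bond, C6-N2 rises to a double bond, and N2-C1 drops to a single bond. For both reaction energies the reactant side's energy is taken off the product side's: a difference between the separate, relaxed molecules of the two sides; geometries, harmonic frequencies and energies are all computed at B3LYP-D3(BJ)/def2-SVP in the gas phase; throughout this class one molecule becomes two; free energies are for ideal gases at 298.15 K, each species at 1 atm. The electronic reaction energy of this step, -28.9 kcal/mol, becomes -45.4 kcal/mol in free energy: the correction amounts to -16.5 kcal/mol. One molecule ends as two, so vibration has turned into free motion: the entropy term alone comes to -14.0 kcal/mol; beside the entropy term stands -2.5 kcal/mol of zero-point energy and thermal enthalpy. Taking every class together, over 8,144 computed steps in which one molecule becomes two, none larger than 24 non-hydrogen atoms, around a median of -15.1 kcal/mol, four in five of the corrections lie from -17.1 kcal/mol to -13.3 kcal/mol; so a step of no known class is estimated by its electronic reaction energy less 15.1 kcal/mol, with 2.0 kcal/mol as the margin. The margin is too narrow for some kinds of splitting, though, which take off about 18 kcal/mol. Counting this class alone, 538 steps give a median correction of -15.3 kcal/mol, four in five between -15.8 kcal/mol and -14.9 kcal/mol; the step told here stands under that range. The finer rule puts the reaction energy in free energy of a further step of the class at its electronic reaction energy less 15.3 kcal/mol, margin 0.5 kcal/mol, as far as that range reaches from the median; such a margin covers the correction alone and says nothing of how accurate either reaction energy is. For this step the coarser estimate is -44.0 kcal/mol, the computed value -45.4 kcal/mol: 1.4 kcal/mol away, inside the coarser rule's margin of 2.0 kcal/mol. With the class known, -28.9 kcal/mol less 15.3 kcal/mol comes to -44.2 kcal/mol, which leaves 1.2 kcal/mol to the computed -45.4 kcal/mol, outside the class's margin of 0.5 kcal/mol; here the class's rule comes nearer.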